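What sits on the reacting atoms? Nothing can be judged until the drawing is on the table: `C(/c1ccc([CH:8]=[O:1])cc1)=N\Nc1nc(NC)nc(N(C)C)n1.S1[C:4]N(C)C(C)=C1C.CO>>[n+]1(c(c(C)s[c:4]1[C@@H:8]([O-:1])c1ccc(cc1)/C=N/Nc1nc(nc(n1)NC)N(C)C)C)C.CO`. C8 is the aldehyde carbon of the substrate, bonded to one hydrogen and to the aryl ring, with O1 doubly bonded to it. At the opposite ring position stands a hydrazone link to a triazine ring bearing a methylamino group and a dimethylamino group. C4 in the trimethylthiazolylidene `N1([C]SC(=C1C)C)C` is bonded to the sulfur and to a nitrogen bearing a methyl group, and it carries no other group. The methanol stands unchanged on both sides of the arrow.

What has to change? C8-C4 forms, and C8-O1 becomes a single bond. The product carries a negative charge on O1 and a positive charge on the ring nitrogen. The step is an addition of an N-heterocyclic carbene to an aldehyde, with methanol beside the oxygen.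

What could be foreseen from the structures alone? The forecaster saw the drawings, the bonds that change, the method and what was asked, and no number. The forecaster thought the carbene a strong donor. The forecaster expected an easy addition, since the ring should gain stabilisation on becoming cationic. It reasoned that the gas phase should offer no support for the separating charge. The forecaster argued that the methanol beside O1 should offset a good part of that penalty. It judged that the hydrazone group should leave the carbonyl without special activation. The forecaster concluded on one figure for the barrier from these points. The forecaster pictured C8-C4 in the transition state as a stretched bond, beyond a normal single bond.

So how long is the forming bond at the saddle point? The optimised structure has a C8-C4 distance of 2.07 Å at the saddle. The guess of 2.05 Å for C8-C4 ended up 0.02 Å too short. For comparison, the product has C8-C4 measuring 1.54 Å at the end of the path.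

How far has each bond changed at the saddle point? The Wiberg bond orders are those of GFN2-xTB. The computation finds C8-C4 with a bond order of 0.36 in the transition structure and C8-O1 with a bond order of 1.57.

Now, how high is the climb? Gas-phase electronic energy is meant, measured from the path's first minimum; at the reactant end the molecules lie together as one complex. The coordinates and energies stem from OrbMol v2 (a neural network potential). The potential approximates ωB97M-V with def2-TZVPD. A small network taught on similar steps at the potential's target DFT level corrected each electronic energy. This addition has a 5.4 kcal/mol barrier. The blind forecast of 9.0 kcal/mol for the barrier lay 3.6 kcal/mol too high. The barrier starts from a single conformer and arrangement of the partners, and a lower one may exist.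

And where does the product lie? The step comes out with a -4.5 kcal/mol reaction energy, from start to end of the path, the products staying together as one complex. Not drawn is a hydrogen bond at all three points, from a hydroxyl hydrogen of the methanol to O1.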